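`[H]/[N:9]=[CH:3]/C.C[C:2](C)=[C:7](C)C`

In the imine, C3 carries a methyl group and a hydrogen and N9 carries a single hydrogen; in the alkene, C2 and C7 each carry two methyl groups, and neither end of that double bond has a hydrogen: `[H]/[N:9]=[CH:3]/C.C[C:2](C)=[C:7](C)C>>C[C:2]1(C)[NH:9][C@H:3](C)[C:7]1(C)C`. This step is classed by the bonds that change in it: a carbon-carbon bond forms, a carbon-nitrogen bond forms, a carbon-carbon double bond becomes a single bond and a carbon-nitrogen double bond becomes a single bond; the other members are steps that start from two molecules, taken from a public data set and computed anew, that share this pattern. Of a structure only the changing bonds, and which of them have an atom in common, decide on membership; 10 non-hydrogen atoms is the largest member's size. The imine is drawn with a defined geometry at its double bond: the hydrogen on N9 and the methyl group on C3 stand on opposite sides of C3-N9. The two molecules react at both double bonds. The new bond C7-C3 forms between the methyl-bearing imine carbon and one alkene carbon, and the new bond C2-N9 forms between the imine nitrogen and the other alkene carbon. C2-C7 drops to a single bond, and C3-N9 drops to a single bond. At the saddle point the reacting atoms form a ring of four atoms. The product is an azetidine, a saturated four-membered ring with one nitrogen. C2 and C7 are now adjacent quaternary carbons, N9 is an amine nitrogen with two carbon neighbours, and C3 is a stereocentre, drawn with one configuration. On geometries from B3LYP-D3(BJ)/def2-SVP throughout: electronic energies in the gas phase, with barriers from the separated molecules. This step's barrier reads 72.4 kcal/mol at B3LYP/def2-SVP and 62.8 kcal/mol at B3LYP-D3(BJ)/def2-SVP, a move by -9.6 kcal/mol. Among the 85 steps of its class computed alike the median move is -7.2 kcal/mol; between -8.4 kcal/mol and -5.9 kcal/mol lie eight of ten: this step lies under the lower end of that span. For a next step of this class computed alike: add the class's median to the barrier at B3LYP/def2-SVP and allow for 1.3 kcal/mol: in eight of ten or more of these steps the sum lay that near the barrier at B3LYP-D3(BJ)/def2-SVP. This step's own barriers, 72.4 kcal/mol at B3LYP/def2-SVP and 62.8 kcal/mol at B3LYP-D3(BJ)/def2-SVP, differ by 9.6 kcal/mol; with the median added the sum reads 65.2 kcal/mol and misses by 2.4 kcal/mol: outside the allowance. This step is one of the 85 steps counted.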